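`C[N+:7]([CH-:9][C:5](C(F)(F)F)=[CH2:4])=[CH2:3]>>C[N:7]1[CH:9]=[C:5](C(F)(F)F)[CH2:4][CH2:3]1`

`C[N+:7]([CH-:9][C:5](Cl)=[CH2:4])=[CH2:3]>>C[N:7]1[CH:9]=[C:5](Cl)[CH2:4][CH2:3]1`

The two reactions drawn here belong to one class: read from left to right, each is a 1,5-electrocyclisation of a C-vinyl azomethine ylide.

The trifluoromethyl member and the chloro member share the same open chain of five atoms: C3, N7, C9, C5, C4. N7 carries a methyl group and a formal positive charge, and it is double-bonded to the methylene end C3. C9 is a CH carbon with a formal negative charge, and it links N7 to C5. C5 is double-bonded to C4, the other methylene end, and that pair is the vinyl part of the ylide.

In both members the two ends of the chain join: C3-C4 forms, and it is the one new connection in the drawing. Nothing is drawn as breaking outright. The double bonds are redrawn: N7-C3 drops to a single bond, C5-C4 drops to a single bond, and C9-C5 rises to a double bond. Both formal charges disappear.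

One group differs. The trifluoromethyl member has a trifluoromethyl group on C5, and the chloro member has a chlorine atom there. C5 is next to C4, one end of the new bond, and it is the carbon shared by C9-C5 and C5-C4.

Each product is a neutral five-membered ring of N7, C9, C5, C4 and C3, with the methyl group on N7, a ring double bond between C9 and C5, the varied group on C5, and C4 and C3 as ring methylene carbons.

Either member's barrier starts from the reactant at its lowest located minimum; a gap is called only where it is larger than 1.0 kcal/mol; each structure is optimised at B3LYP-D3(BJ)/def2-SVP, and the harmonic frequencies are computed on it at the same level; every barrier below is computed at B3LYP-D3(BJ)/def2-SVP in the gas phase; the free energies are for 298.15 K, each molecule taken as an ideal gas at 1 atm.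

The barriers in electronic energy are 9.8 kcal/mol for the trifluoromethyl member and 10.6 kcal/mol for the chloro member: 0.8 kcal/mol apart, and so too close to call.

For the trifluoromethyl member the barrier in free energy is 9.5 kcal/mol, for the chloro member it is 11.0 kcal/mol: the two lie 1.5 kcal/mol apart, and the trifluoromethyl member has the lower barrier.

The change from electronic energy to free energy moves the trifluoromethyl member's barrier by -0.3 kcal/mol and the chloro member's by +0.4 kcal/mol; the gap, the chloro member's barrier less the trifluoromethyl member's, goes from +0.8 kcal/mol to +1.5 kcal/mol: a move of 0.7 kcal/mol.

Taking the counted pairs of the class together, 123 pairs of 79 reactions, barriers move by 0.3 kcal/mol in the median, gaps by 0.3 kcal/mol, each taken without its sign; in eight of ten pairs the gap moves by 0.6 kcal/mol at most; of the 61 pairs whose gap is called in electronic energy, the order in free energy is the same in 58, the reverse in none and too close to call in 3; this pair is one of those counted.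

Should a further pair of this class come up, the gap in electronic energy carries over to free energy as it is, within 0.6 kcal/mol in eight cases of ten; a barrier by itself moves by 0.3 kcal/mol in the median, no further than a gap (0.3 kcal/mol); what is counted is what the change of the kind of energy does to a pair's gap, not the error of the harmonic treatment.

Worked on this pair: a move of 0.7 kcal/mol, beyond the allowance of 0.6 kcal/mol; in electronic energy the two are too close to call; in free energy the trifluoromethyl member has the lower barrier.

How often such an estimate holds was counted on some computed cases of the class; for further cases it may hold less often.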